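Note to self, reading the drawing `CC(C)[N+:1](=[CH2:8])[CH-:3]C.O[CH2:7]O>>CC(C)[N:1]([CH3:8])[CH:3](C)[CH:7](O)O`: an isopropyl group sits on N1, a methyl group on C3, two hydroxyl groups on C7, and C8 is a bare methylene end. In this step a carbon-carbon bond forms, a carbon-hydrogen bond forms, a carbon-hydrogen bond breaks and a carbon-nitrogen double bond becomes a single bond; the steps of its class, steps that start from two molecules, taken from a public data set and computed anew, all share this pattern of bonds between the same elements. The class takes in which changing bonds share an atom and leaves out all else in a structure; in size the members go up to 10 non-hydrogen atoms.

Now each molecule on its own. One of them, `[CH2:8]=[N+:1]([CH-:3]C)C(C)C`, is an azomethine ylide: N1 stands between C8 and C3 and bears the isopropyl group as its third substituent. It carries a formal plus charge on N1 and a formal minus charge on C3. N1 is double-bonded to C8, which has two hydrogens, and single-bonded to C3, which has one hydrogen and the methyl group. The other molecule, `O[CH2:7]O`, is methanediol: a single carbon, C7, with its two hydroxyl groups and two hydrogens, one of them named H7.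

Four bonds change. C7-C3 forms, joining the carbon with the minus charge to the diol carbon. C7-H7 breaks and C8-H7 forms: H7 is the hydrogen that changes partner, from the diol carbon to the methylene end. C8-N1 drops to a single bond. C7, C8 and H7 each stand in two of these four bonds.

What is new in the product `CC(C)[N:1]([CH3:8])[CH:3](C)[CH:7](O)O`: it is a neutral amine with no formal charges, C8 is a methyl group on N1, C3 bears C7 beside its methyl group and hydrogen, and C7 has one hydrogen left next to its two hydroxyl groups.

In this class two molecules meet at the saddle point; level, geometries and harmonic frequencies: B3LYP-D3(BJ)/def2-SVP; ideal gases, 298.15 K, 1 atm each; barriers count from the separated molecules. To the electronic barrier are added the changes in zero-point energy and thermal enthalpy and the entropy term, which is minus the temperature times the change in entropy. A correction of +10.8 kcal/mol leads from this step's barrier of 27.1 kcal/mol in electronic energy to 37.9 kcal/mol in free energy. At the saddle point the two partners travel and tumble as one body; the free motion that is lost shows in the entropy term, +12.5 kcal/mol by itself. Four in five of 64 counted steps of the class show a correction from +8.0 kcal/mol to +11.4 kcal/mol, median +9.7 kcal/mol; this step's correction lies inside that range. On a further step of the class add 9.7 kcal/mol to the electronic barrier and keep a margin of 1.7 kcal/mol: that held in at least four of five counted steps. The rule's answer for this step is 36.8 kcal/mol, the calculated barrier 37.9 kcal/mol; they part by 1.1 kcal/mol: inside the margin.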